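A: Here is the drawing: `c1c(-c2ccc(cc2)F)ccc(Nc2nccn[c:5]2[O-:8])c1.[CH2:2]([Br:1])C=C>>c1cc(ccc1-c1ccc(cc1)Nc1[c:5]([O:8][CH2:2]C=C)nccn1)F.[Br-:1]`. In the substrate, O8 carries the formal negative charge and is bonded to the ring carbon C5, whose ring neighbour bears the aryl amino group. In the allyl bromide, C2 is a methylene carbon that bears Br1 and a vinyl group.

B: And the bonds that change?

A: O8-C2 forms and C2-Br1 breaks. In the product, O8 links C5 to the allyl group, and Br1 stands alone as bromide.

B: What happens here is a halide displacement at carbon by an aryloxide.

A: Right. Two questions are open: how high is the saddle point, and does that question have one answer or several?

B: Begin with the plainest count.

A: For the numbers, barriers count from the isolated molecules, in gas-phase electronic energy, save where noted. The origin of both geometries and energies is OrbMol v2, which is a neural network potential. The calculation gives this step a 2.7 kcal/mol barrier, in electronic energy, above the separate molecules. One starting conformer underlies the barrier.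

B: What does free energy make of it, and how are the low modes handled?

A: In the treatment after Grimme, the entropy of each vibration lies between that of a harmonic oscillator and that of a free rotor, and the softer the vibration, the closer it comes to the rotor, while zero-point energy and enthalpy stay harmonic. With that treatment, this step carries a 16.1 kcal/mol barrier, in free energy (1 atm, 298 K, Grimme's treatment of low modes), above the separate molecules. Put as a shift, free energy in place of electronic energy raises the barrier counted from the separated molecules by 13.4 kcal/mol.

B: From where else can the barrier be counted?

A: Back in electronic energy, the saddle point stands at a 14.8 kcal/mol barrier, in electronic energy, above the complex of both partners. From the complex of the two partners the electronic barrier is 12.1 kcal/mol higher than from the separated molecules.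

B: And the free energy on that count?

A: There the calculation finds a 15.0 kcal/mol barrier, in free energy, above the two partners' complex. The potential was fitted to ωB97M-V/def2-TZVPD.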